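The forecaster in this case could see the structures, the bonds that change, the level, the medium and the question asked; it could see no number of the calculation. The step as drawn is `C/[CH:8]=[CH:6]/CC#N.CC(C)[C:1](=[O:2])[O:9][OH:10]>>C[C@@H:8]1[C@@H:6](CC#N)[O:10]1.CC(C)[C:1]([OH:2])=[O:9]`. The step drawn here, read from left to right, is an epoxidation of an alkene by a peracid (the Prilezhaev reaction). Partner A is `C/[CH:8]=[CH:6]/CC#N`, which bears C6 and C8, and partner B is `CC(C)[C:1](=[O:2])[O:9][OH:10]`, which bears C1, O2, H10, O9 and O10.

The drawing can be read without any computation. The two alkene carbons are C6 and C8: a methyl group stands on C8 and a cyanomethyl group on C6. In partner B an isopropyl group stands on the carbonyl carbon C1, which also bears the carbonyl oxygen O2 and the oxygen O9. O9 is joined to O10, and O10 carries H10. The first product holds a three-membered ring of two carbons and one oxygen. In this one step C8-O10, C6-O10 and H10-O2 form, while O10-O9 and O10-H10 break.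

The forecaster reasoned that the methyl group on C8 would donate mildly and that the cyanomethyl group on C6 would withdraw. It concluded that the two effects should roughly cancel. It reasoned that the isopropyl group would make partner B a comparatively weak peracid. It expected a barrier a little above that of a simple aliphatic peracid toward an unactivated alkene.

The forecaster judged C6 to be the more hindered and less electron-rich alkene carbon (the latter probably a mistake, since the two groups should polarise the π bond toward C6), and it reasoned that C6-O10 should stay long on that side. The forecaster reasoned that H10 would move only with the cleavage of O10-O9 well underway. It expected O10-H10 to be only slightly stretched. The forecaster concluded that the transition state would be central, since O10-O9 should be much elongated even though the new bonds would be far from formed.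

The calculation can now take these questions in turn, and energies come first. By convention here, energies are given in electronic energy at ωB97M-V/def2-TZVP//B3LYP-D3(BJ)/def2-SVP in the gas phase and a barrier is counted from the separated molecules, unless something else is named. How high is the climb? A first figure for it is a barrier that comes to 12.4 kcal/mol in electronic energy above the separated molecules at B3LYP-D3(BJ)/def2-SVP in the gas phase. The computed figure under the stated convention is a barrier that comes to 24.3 kcal/mol in electronic energy above the separated molecules at ωB97M-V/def2-TZVP//B3LYP-D3(BJ)/def2-SVP in the gas phase. The blind forecast of 17.0 kcal/mol for the barrier in electronic energy above the separated molecules at ωB97M-V/def2-TZVP//B3LYP-D3(BJ)/def2-SVP in the gas phase proved 7.3 kcal/mol too low.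

The energy at the saddle point can be divided between the two partners. The 2.3 kcal/mol of electronic energy to distort partner A, the 28.2 kcal/mol of electronic energy to distort partner B and the electronic interaction energy of -18.1 kcal/mol between them add up to the barrier of 12.4 kcal/mol in electronic energy above the separated molecules at B3LYP-D3(BJ)/def2-SVP in the gas phase. Between the frontier orbitals, the gap from the HOMO of partner A to the LUMO of partner B at B3LYP-D3(BJ)/def2-SVP, 7.1 eV, is smaller than the gap from the HOMO of partner B to the LUMO of partner A at B3LYP-D3(BJ)/def2-SVP, 7.5 eV. The step as a whole comes with a reaction energy of -50.8 kcal/mol in electronic energy between the separate, relaxed molecules of the two sides at ωB97M-V/def2-TZVP//B3LYP-D3(BJ)/def2-SVP in the gas phase.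

The geometry is next. How far out does the oxygen stand from C6? The optimised structure has C6-O10 measuring 2.00 Å at the transition state. The forecast of 2.05 Å for C6-O10 proved 0.05 Å too long, which counts as a hit.

And the hydrogen on O10? The path starts from O10-H10 measuring 0.99 Å at the reactant end of the path and reaches the saddle point with O10-H10 measuring 1.02 Å at the transition state. The forecast of 1.02 Å for O10-H10 proved exactly right, which counts as a hit. The remaining changing bonds stand at C8-O10 measuring 2.12 Å, H10-O2 measuring 1.57 Å and O10-O9 measuring 1.86 Å. The guess that the C6 side would be the long one does not hold: C6-O10 is shorter than C8-O10.

The look of the saddle point as a whole rests on the electronic structure. The bond orders are of Wiberg's kind, in the IAO basis and the charges are IAO charges, at B3LYP-D3(BJ)/def2-SVP. How far has each bond come? O10-O9 has covered 49% of the way to its product bond order at the transition state, and C6-O10 has covered 37% of the way to its product bond order. For the second carbon-oxygen bond, C8-O10 has covered 31% of the way to its product bond order. On the hydrogen's two bonds, H10-O2 has covered 17% of the way to its product bond order, and O10-H10 has covered 13% of the way to its product bond order. On average the several forming and breaking bonds stand at 29% of their change in bond order. The calculation also assigns a synchronicity of 0.76 at the transition state. The blind forecast that the transition state would be central does not hold: this is an early transition state.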